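`C[C:1]1(C)[C:5](=O)[CH:4]=[C:6]1c1ccccc1`

C5-C1 is the bond that has to break. C5-C4 rises to a double bond, C6-C1 rises to a double bond, and C4-C6 drops to a single bond. No bond forms between atoms that were apart to begin with. This is a ring opening: one molecule in, one molecule out. Every starting material in this set is a four-membered ring ketone with one double bond in the ring, and every product is an open chain. Written out for the phenyl member, with the reacting atoms numbered, it runs `C[C:1]1(C)[C:5](=O)[CH:4]=[C:6]1c1ccccc1>>C[C:1](C)=[C:6](c1ccccc1)[CH:4]=[C:5]=O`.

Walk round the ring of the starting material. C1 carries two methyl groups and sits between C5 and C6. C5 is the carbonyl carbon. C4 carries one hydrogen. C6 is the other end of the ring double bond, and it carries the group that changes. In the product C1 keeps both methyl groups, C6 keeps its group and C5 keeps its oxygen, now at the end of a chain that runs from C1 through C6 and C4 to C5.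

The group on C6 is the one thing that differs from member to member. C6 is neither end of the bond that breaks: it stands across the ring from C5, bonded to C1 and C4. The two methyl groups on C1 and the hydrogen on C4 stay the same throughout.

Sorted by the atom that joins the group to the ring, the eight members fall into five kinds. Three join through a carbonyl carbon: the acetyl member `CC(=O)C1=CC(=O)C1(C)C`, the formyl member `CC1(C)C(=O)C=C1C=O` and the ethoxycarbonyl member `CCOC(=O)C1=CC(=O)C1(C)C`. Two join through a carbon of a six-membered ring: the phenyl member `CC1(C)C(=O)C=C1c1ccccc1` and the 4-pyridyl member `CC1(C)C(=O)C=C1c1ccncc1`, whose ring has a nitrogen opposite that carbon. The methyl member `CC1=CC(=O)C1(C)C` joins through a carbon with three hydrogens on it, the trimethylsilyl member `CC1(C)C(=O)C=C1[Si](C)(C)C` through silicon and the chloro member `CC1(C)C(=O)C=C1Cl` through chlorine.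

From these drawings a chemist can ask three plain questions. How high is the barrier to opening the ring, and how wide is the spread across the eight? Do members of one kind sit side by side? And what else about the step changes from member to member along with the barrier?

Energies come next, and they need one convention. Unless something else is named, an energy here is an electronic energy at ωB97M-V/def2-TZVP on geometries from B3LYP-D3(BJ)/def2-SVP in the gas phase, and a barrier is counted from the minimum at the reactant end of the path. The lowest barrier in electronic energy above the minimum at the reactant end of the path at ωB97M-V/def2-TZVP//B3LYP-D3(BJ)/def2-SVP in the gas phase in the series is 29.6 kcal/mol, for the chloro member. The eight members cover a range of 3.6 kcal/mol between the lowest and the highest value of the barrier in electronic energy above the minimum at the reactant end of the path at ωB97M-V/def2-TZVP//B3LYP-D3(BJ)/def2-SVP in the gas phase in the series. Now the neighbours, pair by pair. Phenyl and methyl both join through carbon, of different kinds: the barrier in electronic energy above the minimum at the reactant end of the path at ωB97M-V/def2-TZVP//B3LYP-D3(BJ)/def2-SVP in the gas phase for the phenyl member, 31.2 kcal/mol, is lower than that for the methyl member, 32.6 kcal/mol. Take the silicon member next to the acetyl member, one of the carbonyl kind: the barrier in electronic energy above the minimum at the reactant end of the path at ωB97M-V/def2-TZVP//B3LYP-D3(BJ)/def2-SVP in the gas phase for the trimethylsilyl member, 33.2 kcal/mol, is higher than that for the acetyl member, 31.8 kcal/mol. The formyl member goes beside the 4-pyridyl member, one from each of the two kinds with several members: the barrier in electronic energy above the minimum at the reactant end of the path at ωB97M-V/def2-TZVP//B3LYP-D3(BJ)/def2-SVP in the gas phase for the formyl member, 31.5 kcal/mol, and that for the 4-pyridyl member, 31.0 kcal/mol, are about the same. Still to place is a barrier of 31.4 kcal/mol in electronic energy above the minimum at the reactant end of the path at ωB97M-V/def2-TZVP//B3LYP-D3(BJ)/def2-SVP in the gas phase for the ethoxycarbonyl member.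

Next, the transition state itself. The bond orders are of Wiberg's kind, in the IAO basis, at B3LYP-D3(BJ)/def2-SVP. Where does the top of the path stand between ring and chain? The transition state is central in all eight members. And how far has the breaking bond got in each kind of member? For the three with a carbonyl carbon on C6, C5-C1 stands at 57% of its change in bond order at the transition state of the acetyl member, C5-C1 stands at 58% of its change in bond order at the transition state of the formyl member and C5-C1 stands at 58% of its change in bond order at the transition state of the ethoxycarbonyl member. In the pair with a six-membered ring on C6, C5-C1 stands at 60% of its change in bond order at the transition state of the phenyl member and C5-C1 stands at 59% of its change in bond order at the transition state of the 4-pyridyl member. For the remaining three, C5-C1 stands at 59% of its change in bond order at the transition state of the methyl member, C5-C1 stands at 59% of its change in bond order at the transition state of the trimethylsilyl member and C5-C1 stands at 59% of its change in bond order at the transition state of the chloro member.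

Now the step as a whole, ring against open chain. With a carbonyl carbon on C6 the step comes out at a reaction energy for the ethoxycarbonyl member of -0.5 kcal/mol in electronic energy between the minima at the two ends of the path at ωB97M-V/def2-TZVP//B3LYP-D3(BJ)/def2-SVP in the gas phase, a reaction energy for the formyl member of -1.0 kcal/mol in electronic energy between the minima at the two ends of the path at ωB97M-V/def2-TZVP//B3LYP-D3(BJ)/def2-SVP in the gas phase and a reaction energy for the acetyl member of 0.3 kcal/mol in electronic energy between the minima at the two ends of the path at ωB97M-V/def2-TZVP//B3LYP-D3(BJ)/def2-SVP in the gas phase. Chlorine on C6 gives a reaction energy for the chloro member of 0.9 kcal/mol in electronic energy between the minima at the two ends of the path at ωB97M-V/def2-TZVP//B3LYP-D3(BJ)/def2-SVP in the gas phase. The pair with a six-membered ring shows a reaction energy for the 4-pyridyl member of 2.0 kcal/mol in electronic energy between the minima at the two ends of the path at ωB97M-V/def2-TZVP//B3LYP-D3(BJ)/def2-SVP in the gas phase and a reaction energy for the phenyl member of 3.8 kcal/mol in electronic energy between the minima at the two ends of the path at ωB97M-V/def2-TZVP//B3LYP-D3(BJ)/def2-SVP in the gas phase. The remaining two stand at a reaction energy for the methyl member of 4.0 kcal/mol in electronic energy between the minima at the two ends of the path at ωB97M-V/def2-TZVP//B3LYP-D3(BJ)/def2-SVP in the gas phase and a reaction energy for the trimethylsilyl member of 3.1 kcal/mol in electronic energy between the minima at the two ends of the path at ωB97M-V/def2-TZVP//B3LYP-D3(BJ)/def2-SVP in the gas phase. Does the reaction energy go along with the barrier here? Among the eight members, in eleven of the thirteen pairs that differ in both, the lower barrier in electronic energy above the minimum at the reactant end of the path at ωB97M-V/def2-TZVP//B3LYP-D3(BJ)/def2-SVP in the gas phase goes with the lower reaction energy between the minima at the two ends of the path, in the other two with the higher; in three further pairs the barrier differs though the reaction energy does not.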